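Notes to self on the dehydration of `C[N:4](C)[N:1]([OH:6])[N:8](C)[OH:2]` to `C[N:4](C)[N:8](C)[N:1]=[O:6]` and water. On seeing the structures, the forecaster thought of an amino group shifting between neighbouring nitrogens, coupled to the departure of water. The forecaster pictured a lone pair on O6 pushing toward N1, and it reasoned that this push would expel N4 toward N8. In the forecaster's view N8 would then shed its hydroxyl group, with H6 handed from O6 to O2 across a small cyclic array. The forecaster argued that the bonds to be broken should be weak ones, and it expected the driving force to come from the new nitroso double bond and from the water released. Even so, the forecaster reasoned that moving an amino group, cutting a nitrogen-oxygen bond and passing a proton in a single event should find scant stabilisation at the saddle point. The barrier was therefore expected to be above the cost of one simple bond cleavage. On the position of the saddle point, the forecaster reasoned that the heavy-atom reorganisation would have to be advanced before O2 could leave as water, so it expected a late transition state. For the proton, the forecaster thought that H6 should sit between the two oxygens, and it guessed a spot slightly closer to the accepting O2 than to the donating O6.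

Now the bookkeeping from the drawn structures, written out as `C[N:8]([OH:2])[N:1]([OH:6])[N:4](C)C>>C[N:8]([N:1]=[O:6])[N:4](C)C.[OH2:2]`. N8-N4 forms and O2-H6 forms. N1-N4 breaks, O6-H6 breaks and N8-O2 breaks. N1-O6 rises to a double bond.

Geometry next, starting with the proton. On the accepting side the optimised saddle point has O2-H6 at 1.11 Å at the transition state, against O2-H6 at 0.97 Å at the product end of the path. The blind forecast of 1.20 Å for O2-H6 at the transition state is 0.09 Å longer than the calculated value and counts as a hit. On the donating side the same structure shows O6-H6 at 1.35 Å, starting out from O6-H6 at 0.97 Å at the reactant end of the path. For this second distance, the blind forecast of 1.25 Å for O6-H6 at the transition state is 0.10 Å shorter than the calculated value and counts as a hit.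

The heavy atoms come next. The saddle point carries N8-N4 at 1.94 Å, N8-O2 at 1.97 Å and N1-N4 at 1.46 Å.

A convention before any bookkeeping of progress: by bond order is meant the Wiberg bond order in the IAO basis, by charge the IAO charge, at B3LYP-D3(BJ)/def2-SVP. Bond by bond on the breaking side, N8-O2 stands at 58% of its change in bond order at the transition state, and N1-N4 stands at 17% of its change in bond order. For the migrating group's new attachment, N8-N4 stands at 39% of its change in bond order. Sequence along the path is worth noting for the old attachment: along the path N1-N4 lags behind N8-O2. The forecaster's guess that the heavy-atom reorganisation would be advanced before O2 could leave does not hold for the amino shift. Averaged over the set, the several forming and breaking bonds have made 47% of their change in bond order on average at the transition state. As to where the saddle point lies, the blind forecast that the transition state would be late does not hold: the saddle point is central.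

Energies come at the end of these notes. Convention: what follows is electronic energy at M06-2X/def2-TZVP on geometries from B3LYP-D3(BJ)/def2-SVP in the gas phase wherever nothing else is named, with each barrier counted from the minimum at the reactant end of the path. The calculation gives a reaction energy of -33.2 kcal/mol in electronic energy between the minima at the two ends of the path at M06-2X/def2-TZVP//B3LYP-D3(BJ)/def2-SVP in the gas phase. The climb to the saddle point comes out as a barrier in electronic energy above the minimum at the reactant end of the path at M06-2X/def2-TZVP//B3LYP-D3(BJ)/def2-SVP in the gas phase that comes to 56.5 kcal/mol. On that height, the blind forecast of 48.0 kcal/mol for the barrier in electronic energy above the minimum at the reactant end of the path at M06-2X/def2-TZVP//B3LYP-D3(BJ)/def2-SVP in the gas phase lies 8.5 kcal/mol under the calculated value.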